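`Fc1c(F)c(F)c([C+]([CH:5]=[CH2:8])[CH:1]=[CH2:4])c(F)c1F`

C8-C4 has to form, joining the two methylene ends of the chain. C1-C4 and C8-C5, drawn as double bonds in the reactant, each drops to a single bond, and the bond between C1 and the central carbon rises to a double bond. The five-carbon chain runs from C4 through C1, the central carbon and C5 to C8, and closing it gives a five-membered ring. In the product, C5 carries the formal positive charge, which the central carbon carries in the reactant.

What differs between the two reactions? One group on the central carbon. The pentafluorophenyl member `[CH2:8]=[CH:5][C+]([CH:1]=[CH2:4])c1c(F)c(F)c(F)c(F)c1F` has a six-membered carbon ring with a fluorine on each of its five free positions, and the 3-furyl member `C=C[C+](C=C)c1ccoc1` has a five-membered ring containing one oxygen.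

Where does this group stand relative to the reacting atoms? Between it and either end of the new bond lie two carbons: the central one, and then C1 or C5. What does exchanging it do to the barrier, and what does it do to the transition state and to the end of the step?

The barrier comes next. Unless something else is named, an energy here is an electronic energy at ωB97M-V/def2-TZVP on geometries from B3LYP-D3(BJ)/def2-SVP in the gas phase, and a barrier is counted from the reactant at its lowest located minimum. In the calculation, going from the 3-furyl member to the pentafluorophenyl member lowers the barrier in electronic energy above the reactant at its lowest located minimum at ωB97M-V/def2-TZVP//B3LYP-D3(BJ)/def2-SVP in the gas phase by 7.3 kcal/mol, from 14.3 kcal/mol to 7.0 kcal/mol.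

Where does each transition state lie along the path? Charges are IAO charges and bond orders are Wiberg bond orders in the IAO basis, at B3LYP-D3(BJ)/def2-SVP. For the two saddle points, the transition state of the pentafluorophenyl member is early, and the transition state of the 3-furyl member is central.

The bond to ask about now is the new one. How long is it at each saddle point? C8-C4 at the transition state of the 3-furyl member, 2.11 Å, is shorter than that bond at the transition state of the pentafluorophenyl member, 2.16 Å.

What charge sits on its two ends? The two members are about the same in the charge on C8 and the charge on C4, all at the transition state.

Where do the two steps end, once the ring has closed? The reaction energy in electronic energy between the separate, relaxed molecules of the two sides at ωB97M-V/def2-TZVP//B3LYP-D3(BJ)/def2-SVP in the gas phase for the 3-furyl member, -10.6 kcal/mol, is higher than that for the pentafluorophenyl member, -19.7 kcal/mol.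

One further reading of the two barriers closes the comparison: the barrier in electronic energy above the reactant at its lowest located minimum at B3LYP-D3(BJ)/def2-SVP in the gas phase for the pentafluorophenyl member, 9.4 kcal/mol, is lower than that for the 3-furyl member, 16.1 kcal/mol.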